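Look at the two alkenes on the board, `CC(C)(C)[CH:9]=[CH2:7]` and `CC(=O)O[CH:9]=[CH2:7]`. Each has a plain methylene end at C7 and one group on C9. One group is tert-butyl, attached through a carbon that bears three methyl groups. The other is acetoxy, attached through an oxygen that bears a carbonyl. Both alkenes meet the same dipole, `[CH2:5]=[NH+:1][CH2-:4]`, whose end carbons C4 and C5 flank N1. What do the reactions look like as drawn? For the tert-butyl member you have `[CH2:5]=[NH+:1][CH2-:4].CC(C)(C)[CH:9]=[CH2:7]>>CC(C)(C)[C@@H:9]1[CH2:4][NH:1][CH2:5][CH2:7]1`, and for the acetoxy member you have `[CH2:5]=[NH+:1][CH2-:4].CC(=O)O[CH:9]=[CH2:7]>>CC(=O)O[C@H:9]1[CH2:4][NH:1][CH2:5][CH2:7]1`. Two bonds form, C5-C7 and C4-C9, and a five-membered ring closes. C5-N1 drops to a single bond, and so does C7-C9. Where does the change sit? On C9 itself, an atom that gains a bond.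

What would you expect from the structures alone? The forecaster reasoned that the acetoxy oxygen and its carbonyl would lower the empty orbital of the alkene. It judged the dipole a strongly electron-rich partner that should react faster with such an alkene. The tert-butyl group should do nothing for that orbital. Its three methyl groups should also stand in the way of C4 as it comes in on C9. The forecaster expected the acetoxy member to have the lower barrier, and it guessed the size of the gap as well.

Read every energy as electronic energy at ωB97M-V/def2-TZVP on geometries from B3LYP-D3(BJ)/def2-SVP in the gas phase unless the sentence names something else, and every barrier as measured from the separated molecules. The blind forecast that the acetoxy member would have the lower barrier holds: the barrier in electronic energy above the separated molecules at ωB97M-V/def2-TZVP//B3LYP-D3(BJ)/def2-SVP in the gas phase for the acetoxy member, -0.4 kcal/mol, is lower than that for the tert-butyl member, 2.4 kcal/mol. How wide is the gap? The barrier in electronic energy above the separated molecules at ωB97M-V/def2-TZVP//B3LYP-D3(BJ)/def2-SVP in the gas phase of the acetoxy member lies 2.8 kcal/mol below that of the tert-butyl member. As for its size, the blind forecast of 2.0 kcal/mol for the gap by which the acetoxy member would lie below the other, both barriers taken in electronic energy above the separated molecules at ωB97M-V/def2-TZVP//B3LYP-D3(BJ)/def2-SVP in the gas phase, came out 0.8 kcal/mol too small, which counts as a hit.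

Now step inside each transition state, on the exo path, with the reacting atoms in a ring of five atoms. The charges are IAO charges and the bond orders are of Wiberg's kind, in the IAO basis, at B3LYP-D3(BJ)/def2-SVP. How do the two forming bonds stand against each other, C4-C9 at the changed atom and C5-C7 at the methylene end? At the transition state of the tert-butyl member, C5-C7 and C4-C9 are about equally far along, and C5-C7 and C4-C9 are about equally far along at the transition state of the acetoxy member. Set the members side by side and you find that the two members are about the same in the share of its change in bond order that C5-C7 has made, the share of its change in bond order that C4-C9 has made, the charge on C5 and the charge on C4, all at the transition state. And where on the path do you stand? The transition state is early in both members.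

So turn to the atom that carries the group, C9, where the charge on C9 at the transition state of the acetoxy member, 0.01 e, is more positive than that at the transition state of the tert-butyl member, -0.16 e. What about the methylene end of the alkene? The tert-butyl member has a charge of -0.32 e on C7 at the transition state of the tert-butyl member, and the acetoxy member has a charge of -0.34 e on C7 at the transition state of the acetoxy member.

Where does each step end? The reaction energy in electronic energy between the separate, relaxed molecules of the two sides at ωB97M-V/def2-TZVP//B3LYP-D3(BJ)/def2-SVP in the gas phase for the acetoxy member, -75.3 kcal/mol, is lower than that for the tert-butyl member, -72.1 kcal/mol.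

And the barriers from the method that built the geometries? The barrier in electronic energy above the separated molecules at B3LYP-D3(BJ)/def2-SVP in the gas phase for the acetoxy member, -2.8 kcal/mol, is lower than that for the tert-butyl member, 0.0 kcal/mol.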